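The forecaster could see the drawn structures, the list of bonds that change, the method and the medium; it saw no energy, no length and no bond order. The reactants are the allene `C=C=C` and the diamine `NCCN`, and with labels on the reacting atoms the step reads `C=[C:8]=[CH2:4].N[CH2:6][CH2:5]N>>C=[CH:8][CH3:4].N/[CH:6]=[CH:5]/N`. C5 and C6 are neighbouring carbons of the diamine, and each bears an amino group and one of the hydrogens that change place. H5 is bonded to C5 in the reactant and to C4 in the product. H6 is bonded to C6 in the reactant and to C8 in the product. C8 is the central carbon of the allene and C4 one of its methylene ends. Between the two drawings C4-H5 forms, C8-H6 forms, H5-C5 breaks and H6-C6 breaks. C6-C5 rises to a double bond, and C4-C8 drops to a single bond. The six atoms C5, H5, C4, C8, H6 and C6 make up the ring of the transition state. The products are `C=CC` and `N/C=C/N`.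

The forecaster reasoned that both hydrogens change place in one cyclic step with no ionic intermediate. It reasoned that the amino groups should weaken the two breaking bonds, and that the nitrogen lone pairs would stabilise the new double bond of the diamine product. The forecaster thought the allene would accept hydrogen readily, so that the barrier should come out below that of a plain hydrocarbon pair. The forecaster held that four bonds changing at once in a stiff ring would still keep the barrier high. The forecaster expected the reaction to release energy, which should place the saddle point somewhat before the middle. It reasoned that a six-centre transfer would nonetheless keep a geometry close to symmetric, so its guess was a central transition state. In the forecaster's view each hydrogen would sit roughly between its two carbons, and the forming C4-H5 contact should be a little longer than the breaking H5-C5 bond.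

The geometry of the saddle point comes next. The calculation gives 1.67 Å for C4-H5 and 1.25 Å for C8-H6 and 1.21 Å for H5-C5 and 1.50 Å for H6-C6 at the transition state. How far each bond has changed is a matter of bond orders, and here by bond order is meant the Wiberg bond order in the IAO basis, by charge the IAO charge, at B3LYP-D3(BJ)/def2-SVP on the data set's geometries. For the pair of bonds at H6 the calculation gives this: C8-H6 stands at 62% of its change in bond order at the transition state, and H6-C6 stands at 63% of its change in bond order. For the pair at H5, C4-H5 stands at 29% of its change in bond order, and H5-C5 stands at 29% of its change in bond order. Across the ring, at the transition state, C4-H5 is less advanced than C8-H6, and H6-C6 is further along than H5-C5 at the transition state. Over all four, on average the four forming and breaking bonds stand at 46% of their change in bond order at the transition state. The two carbon-carbon bonds of the ring show a C6-C5 bond order of 1.19 and a C4-C8 bond order of 1.34. The charges at the methylene end and its incoming hydrogen are -0.41 e on C4 and 0.13 e on H5.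

The question of height remains. Throughout, energies are given in electronic energy at B3LYP-D3/TZVP in the gas phase, unless something else is named, and a barrier is counted from the separate reactants, each as the data set optimised it on its own. The energies are the RGD1 data set's own, at B3LYP-D3/TZVP; the set assigned the saddle point to this reaction with a trained classifier and reports no path followed from it at a DFT level; bond orders and charges are ours, at B3LYP-D3(BJ)/def2-SVP on the data set's geometries. For the forward direction the calculation gives a 44.0 kcal/mol barrier in electronic energy at B3LYP-D3/TZVP in the gas phase (above the separate reactants, each as the data set optimised it on its own). Between the two sides it gives a reaction energy of -10.3 kcal/mol in electronic energy at B3LYP-D3/TZVP in the gas phase (between the molecules of the two sides, each as the data set optimised it on its own). For the way back it gives a reverse barrier of 54.3 kcal/mol in electronic energy at B3LYP-D3/TZVP in the gas phase (above the separate products, each as the data set optimised it on its own).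

The verdicts go item by item. On the height: the blind forecast of 40.0 kcal/mol for the barrier in electronic energy at B3LYP-D3/TZVP in the gas phase (above the separate reactants, each as the data set optimised it on its own) came out 4.0 kcal/mol too low. On the place of the saddle point: the blind forecast that the transition state would be central holds: the saddle point is central. On the forming bond at the methylene end: the blind forecast of 1.45 Å for C4-H5 at the transition state came out 0.22 Å too short. On the breaking bond at the same hydrogen: the forecast of 1.35 Å for H5-C5 came out 0.14 Å too long, which counts as a hit.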